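The forecaster saw the structures of the step, the bonds that change, the level and the medium. It saw no number of the calculation: no energy, no length, no bond order. The step as drawn is `ClC(Cl)(Cl)[C:9]([O:7][C@H:3](c1cccnc1)[CH:5]=[CH2:4])=[NH:8]>>ClC(Cl)(Cl)[C:9](=[O:7])[NH:8][CH2:4]/[CH:5]=[CH:3]/c1cccnc1`.

The step drawn here, read from left to right, is a [3,3]-sigmatropic rearrangement of an allylic imidate to an amide (the Overman type).

What does the drawing itself say? On the left, C3 carries a pyridyl ring, O7 and the vinyl group made of C5 and C4. O7 links C3 to C9, and C9 carries a trichloromethyl group and a double bond to N8. On the right, C9 is a carbonyl carbon, bound to O7 by a double bond and to N8 by a single bond, and N8 is bonded to C4. The chain runs C4, C5, C3, with its double bond between C5 and C3, and the pyridyl ring remains on C3. N8-C4 forms and O7-C3 breaks. C9-O7 rises to a double bond and C3-C5 rises to a double bond. N8-C9 drops to a single bond and C5-C4 drops to a single bond.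

Where on the path should the saddle point lie? The forecaster reasoned that an imidate turning into the much more stable amide would make the step strongly exothermic. It concluded that the transition state should come early.

How high should the barrier be? The forecaster thought that the pyridyl ring on C3 would be conjugated with the developing C3-C5 double bond. It expected the ring to stabilise the partial positive character building on C3. The forecaster judged that this should trim the barrier and guessed one figure for it.

What should the two bonds look like at the saddle point? The forecaster pictured a somewhat dissociative transition state. It expected O7-C3 to be stretched and N8-C4 to be still long, and it guessed one length for each.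

Now the calculation takes over, beginning with the climb. What follows is electronic energy at ωB97M-V/def2-TZVP on geometries from B3LYP-D3(BJ)/def2-SVP in the gas phase wherever nothing else is named, with each barrier counted from the reactant at its lowest located minimum. The calculation arrives at a barrier of 33.0 kcal/mol in electronic energy above the reactant at its lowest located minimum at ωB97M-V/def2-TZVP//B3LYP-D3(BJ)/def2-SVP in the gas phase. The blind forecast of 26.0 kcal/mol for the barrier in electronic energy above the reactant at its lowest located minimum at ωB97M-V/def2-TZVP//B3LYP-D3(BJ)/def2-SVP in the gas phase came out 7.0 kcal/mol too low. The step from reactant to product carries a -19.3 kcal/mol reaction energy in electronic energy between the separate, relaxed molecules of the two sides at ωB97M-V/def2-TZVP//B3LYP-D3(BJ)/def2-SVP in the gas phase.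

What does the saddle point look like? In the optimised structure of the transition state, the six reacting atoms N8, C9, O7, C3, C5 and C4 lie roughly as in the chair form of cyclohexane.

The breaking bond is the first length to settle. Along the path the calculation has O7-C3 measuring 1.44 Å at the reactant end of the path, then O7-C3 measuring 2.01 Å at the transition state. The forecast of 2.00 Å for O7-C3 came out 0.01 Å too short, which counts as a hit.

The forming bond comes next. Seen from the other end of the path, the optimised structures have N8-C4 measuring 1.45 Å at the product end of the path, then N8-C4 measuring 2.38 Å at the transition state. The forecast of 2.30 Å for N8-C4 came out 0.08 Å too short, which counts as a hit.

The next question needs a measure of bonding, and here by bond order is meant the Wiberg bond order in the IAO basis, by charge the IAO charge, at B3LYP-D3(BJ)/def2-SVP. What do the bonds of the ring look like at the saddle point? The two bonds that form and break show a bond order of 0.21 for N8-C4 at the transition state and a bond order of 0.34 for O7-C3. The bonds at C9 show a bond order of 1.36 for C9-O7 and a bond order of 1.62 for N8-C9. The bonds at C5 show a bond order of 1.31 for C3-C5 and a bond order of 1.62 for C5-C4.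

What of the charges on O7 and C4? The calculation sets a charge of -0.33 e on O7 at the reactant end of the path beside a charge of -0.45 e on O7 at the transition state. For the carbon end of the forming bond it has a charge of -0.27 e on C4 at the reactant end of the path, then a charge of -0.16 e on C4 at the transition state.

What remains is the course of the path and the position of the saddle point on it. Along the path O7-C3 changes before N8-C4, and along the path the bonds change in one stage. N8-C4 has made 21% of its change in bond order at the transition state, and O7-C3 has made 61% of its change in bond order. On average the two forming and breaking bonds stand at 41% of their change in bond order, with a synchronicity of 0.51 at the transition state. The blind forecast that the transition state would be early does not hold: the saddle point is central.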